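`[BH3-:1][NH3+:7].COc1cccc([C:5](C(F)(F)F)=[O:3])c1>>[BH2:1][NH2:7].COc1cccc([C@@H:5](C(F)(F)F)[OH:3])c1`

`[BH3-:1][NH3+:7].FC(F)(F)[C:5](c1ccco1)=[O:3]>>[BH2:1][NH2:7].FC(F)(F)[C@@H:5](c1ccco1)[OH:3]`

The pair shown is made of two reactions of a single class: from left to right as drawn, a transfer of two hydrogens from an amine borane to a carbonyl group each time.

In the 3-methoxyphenyl member and the 2-furyl member alike, the left-hand side holds the same amine borane, with B1 bonded to N7, H1 on B1 and H7 on N7. Beside it stands a ketone whose carbonyl carbon C5 bears a trifluoromethyl group and is double-bonded to O3. In the amine borane, B1 carries a negative formal charge and N7 a positive one. Each right-hand side holds two molecules: an aminoborane in which B1 and N7 are uncharged and each bears two hydrogens, and an alcohol in which C5 carries the former H1 and O3 carries the former H7. Two bonds form, H1-C5 and H7-O3. Two bonds break, B1-H1 and H7-N7. C5-O3 drops to a single bond. On the right-hand side, C5 has four different substituents: the trifluoromethyl group, the former H1, O3 and a ring group. That ring group is the one group that differs between the members. In the 3-methoxyphenyl member it is a six-membered benzene ring joined to C5 through a ring carbon, with a methoxy group meta to that carbon. In the 2-furyl member it is a five-membered furan ring with one ring oxygen, joined to C5 through the ring carbon next to that oxygen. On both sides of each reaction, this group stands directly on C5, an atom whose bonds change, and its joining carbon is two bonds from O3.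

Structures are not part of the comparison: reactants and products are the gas-phase ones in both media; one definition serves both members: right-hand side less left-hand side, taken between the separate, relaxed molecules of the two sides; lower means more negative or less positive, and a lower member is named only where the two differ by more than 1.0 kcal/mol; the four reaction energies are electronic energies, computed at B3LYP-D3(BJ)/def2-SVP.

In the gas phase the 3-methoxyphenyl member shows a reaction energy of -23.2 kcal/mol, the 2-furyl member one of -22.4 kcal/mol, 0.8 kcal/mol from each other: no lower member is named.

For the reaction energy in a conductor-like polarizable continuum model of acetonitrile the calculation returns -14.1 kcal/mol for the 3-methoxyphenyl member and -12.2 kcal/mol for the 2-furyl member; the two differ by 1.9 kcal/mol, with the 3-methoxyphenyl member the lower.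

The 2-furyl member's reaction energy less the 3-methoxyphenyl member's equals the energy of an exchange on paper, in which the 2-furyl member's reaction runs forwards and the 3-methoxyphenyl member's backwards.

Putting the conductor-like model of acetonitrile in place of the gas phase shifts the 3-methoxyphenyl member's reaction energy by +9.1 kcal/mol and the 2-furyl member's by +10.2 kcal/mol; the difference between the two changes by 1.1 kcal/mol, from +0.8 kcal/mol to +1.9 kcal/mol.

From 249 reactions of this class 271 pairs were formed and counted: by size, reaction energies shift by 10.4 kcal/mol in the median and differences change by 0.6 kcal/mol; eight in ten differences change by no more than 1.3 kcal/mol; 198 pairs can be ranked in the gas phase, and in the conductor-like model of acetonitrile the ranking is unchanged in 183, reversed in 1 and lost, as too close, in 14; this pair was itself counted.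

In the case of one more pair from this class, estimate the difference in the conductor-like model of acetonitrile by the one in the gas phase; eight times out of ten the two lie within 1.3 kcal/mol; the lower member stays the lower in 183 of 198 pairs that can be ranked; for a single reaction energy the median shift is 10.4 kcal/mol, two times the difference's 0.6 kcal/mol or more; the accuracy of the continuum model is not what these counts test.

In this pair the difference changes by 1.1 kcal/mol, within the rule's 1.3 kcal/mol; and a ranking is possible in the conductor-like model of acetonitrile (the 3-methoxyphenyl member lower) but not in the gas phase.

How often such an estimate holds was counted on some computed cases of the class; for further cases it may hold less often.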